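`COC(=O)[C:3]1=[C:9](C#N)[C@H:5]2O[C@@H:6]1[CH:7]=[CH:4]2`

What barrier belongs to the step below, and how does its number depend on the starting point of the count, the level of theory and the solvent?

C3 carries the ester group and C9 the cyano group, and a double bond joins these two carbons. C3 is bonded to the bridgehead C6, and C9 to the bridgehead C5. The two bridgeheads each bear one hydrogen and are linked by the bridging oxygen. They are also linked by the unit of C4 and C7, which holds the other ring double bond. The step as drawn is `COC(=O)[C:3]1=[C:9](C#N)[C@H:5]2O[C@@H:6]1[CH:7]=[CH:4]2>>COC(=O)[C:3]#[C:9]C#N.o1[cH:5][cH:4][cH:7][cH:6]1`. The step drawn here, read from left to right, is a retro-Diels-Alder loss of an alkyne from a 7-oxanorbornadiene to a furan.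

In the drawing, C5-C9 and C6-C3 break. C3-C9 ends as the triple bond of the alkyne, which keeps the ester and cyano groups. C4, C5, C6 and C7 end in the furan ring with the bridging oxygen.

The forecaster reasoned that two carbon-carbon sigma bonds would be traded for one additional pi bond of the alkyne. It reasoned that this would be a net loss of bonding. Regaining the furan should pay back part of that loss. The forecaster expected the step to run uphill in electronic energy. The forecaster argued that the retro barrier should equal the forward barrier plus that uphill energy. The cyano and ester groups were expected to lower the forward barrier.

Throughout, energies are given in electronic energy at ωB97M-V/def2-TZVP//B3LYP-D3(BJ)/def2-SVP in the gas phase, unless something else is named, and a barrier is counted from the reactant at its lowest located minimum. The calculation arrives at a barrier in electronic energy above the reactant at its lowest located minimum at ωB97M-V/def2-TZVP//B3LYP-D3(BJ)/def2-SVP in the gas phase that comes to 39.9 kcal/mol. On the height of the climb, the blind forecast of 31.0 kcal/mol for the barrier in electronic energy above the reactant at its lowest located minimum at ωB97M-V/def2-TZVP//B3LYP-D3(BJ)/def2-SVP in the gas phase came out 8.9 kcal/mol too low.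

The starting point of the count is the next question. Taken from the minimum at the reactant end of the path, the count comes to a barrier in electronic energy above the minimum at the reactant end of the path at ωB97M-V/def2-TZVP//B3LYP-D3(BJ)/def2-SVP in the gas phase that comes to 39.9 kcal/mol.

The level of theory is the next variable. For the saddle point and its neighbours, on the geometries optimised at B3LYP-D3(BJ)/def2-SVP, the saddle point's and those of the minima on both sides, the barrier in electronic energy above the reactant at its lowest located minimum in the gas phase comes to 30.8 kcal/mol at B3LYP-D3(BJ)/def2-SVP, 31.3 kcal/mol at B3LYP/6-31G(d), 37.0 kcal/mol at M06-2X/6-31G(d), 36.7 kcal/mol at PBE0-D3(BJ)/def2-SVP and 39.9 kcal/mol at ωB97M-V/def2-TZVP. Each of these levels can also be read as a shift from the level of the geometries. Set against B3LYP-D3(BJ)/def2-SVP, B3LYP/6-31G(d)//B3LYP-D3(BJ)/def2-SVP moves the barrier, counted from the reactant at its lowest located minimum, by 0.5 kcal/mol, which counts as about the same, both in electronic energy in the gas phase. Set against B3LYP-D3(BJ)/def2-SVP, M06-2X/6-31G(d)//B3LYP-D3(BJ)/def2-SVP raises the barrier, counted from the reactant at its lowest located minimum, by 6.2 kcal/mol, both in electronic energy in the gas phase, and set against B3LYP-D3(BJ)/def2-SVP, PBE0-D3(BJ)/def2-SVP//B3LYP-D3(BJ)/def2-SVP raises the barrier, counted from the reactant at its lowest located minimum, by 5.9 kcal/mol, both in electronic energy in the gas phase.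

The last variable is a continuum solvent. Going from the gas phase to a conductor-like polarizable continuum model of acetonitrile at B3LYP-D3(BJ)/def2-SVP, in electronic energy, moves the barrier, counted from the reactant at its lowest located minimum, by 0.3 kcal/mol, which counts as about the same, and going from the gas phase to the SMD (solvation model based on density) continuum model of acetonitrile at B3LYP-D3(BJ)/def2-SVP, in electronic energy, moves the barrier, counted from the reactant at its lowest located minimum, by 0.1 kcal/mol, which counts as about the same. The remaining pair of models completes the comparison. Going from the gas phase to a conductor-like polarizable continuum model of toluene at B3LYP-D3(BJ)/def2-SVP, in electronic energy, moves the barrier, counted from the reactant at its lowest located minimum, by 0.1 kcal/mol, which counts as about the same, and going from the gas phase to the SMD (solvation model based on density) continuum model of toluene at B3LYP-D3(BJ)/def2-SVP, in electronic energy, moves the barrier, counted from the reactant at its lowest located minimum, by 0.2 kcal/mol, which counts as about the same.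

Where the step leads is the final question. The calculation reports a reaction energy in electronic energy between the minima at the two ends of the path at ωB97M-V/def2-TZVP//B3LYP-D3(BJ)/def2-SVP in the gas phase that comes to 19.3 kcal/mol. It also yields a reaction energy in electronic energy between the minima at the two ends of the path at B3LYP-D3(BJ)/def2-SVP in the gas phase that comes to 12.9 kcal/mol. Finally comes a reaction energy in electronic energy between the separate, relaxed molecules of the two sides at ωB97M-V/def2-TZVP//B3LYP-D3(BJ)/def2-SVP in the gas phase that comes to 24.2 kcal/mol. As for the energy of the whole step, the blind forecast of 11.0 kcal/mol for the reaction energy in electronic energy between the separate, relaxed molecules of the two sides at ωB97M-V/def2-TZVP//B3LYP-D3(BJ)/def2-SVP in the gas phase came out 13.2 kcal/mol too low.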